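Two ketenes, `O=[C:6]=[CH:7]F` and `O=[C:6]=[CH:7]Br`, each meet the same aldehyde, `[O:1]=[CH:3]CF`. C7, the end carbon of the ketene, bears one hydrogen and the halogen: fluorine in the fluoro member, bromine in the bromo member. C6 is the central ketene carbon. C3 is the aldehyde carbon and carries the fluoromethyl group, and O1 is its oxygen. C7-C3 forms and C6-O1 forms, so a ring closes through C7, C6, O1 and C3. Each product, `O=[C:6]1[O:1][C@H:3](CF)[C@H:7]1F` and `O=[C:6]1[O:1][C@H:3](CF)[C@H:7]1Br`, is a four-membered ring. The one change in the structures sits directly on C7, an atom that gains a bond.

What should the halogen do to the barrier? The forecaster pictured O1 attacking C6 as the leading event, with negative charge building on C7. It reasoned that fluorine would repel that charge through its compact lone pairs. The forecaster argued that bromine would spread the charge over its polarizable electron cloud. It reasoned that bromine would also be the weaker pi donor and would keep C6 inviting to O1. The forecaster concluded that the bromo member would have the lower barrier, and that a definite gap would separate the two.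

What follows is electronic energy at ωB97M-V/def2-TZVP on geometries from B3LYP-D3(BJ)/def2-SVP in the gas phase wherever nothing else is named, with each barrier counted from the separated molecules. The blind forecast that the bromo member would have the lower barrier does not hold: the barrier in electronic energy above the separated molecules at ωB97M-V/def2-TZVP//B3LYP-D3(BJ)/def2-SVP in the gas phase for the bromo member, 19.6 kcal/mol, is higher than that for the fluoro member, 12.7 kcal/mol. On the size of the gap, the blind forecast of 2.0 kcal/mol for the gap by which the bromo member would lie below the other, both barriers taken in electronic energy above the separated molecules at ωB97M-V/def2-TZVP//B3LYP-D3(BJ)/def2-SVP in the gas phase, came out 8.9 kcal/mol too large. Set side by side, the barrier in electronic energy above the separated molecules at ωB97M-V/def2-TZVP//B3LYP-D3(BJ)/def2-SVP in the gas phase of the bromo member lies 6.9 kcal/mol above that of the fluoro member.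

What do the two transition states look like around the halogen? The atom to ask about is C7 itself. The bond orders are of Wiberg's kind, in the IAO basis and the charges are IAO charges, at B3LYP-D3(BJ)/def2-SVP. The charge on C7 at the transition state of the bromo member, -0.39 e, is more negative than that at the transition state of the fluoro member, -0.03 e. On its neighbour, the charge on C6 at the transition state of the bromo member, 0.45 e, is more positive than that at the transition state of the fluoro member, 0.42 e. Elsewhere in the reacting core, the two members are about the same in the charge on C3, the charge on O1 and the synchronicity, all at the transition state.

How far have the two new bonds come, C7-C3 and C6-O1? The two forming bonds have made 30% of their change in bond order on average at the transition state of the fluoro member, and the two forming bonds have made 35% of their change in bond order on average at the transition state of the bromo member. Placed on the path, the transition state is early in both members.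

Where does each step end? The reaction energy in electronic energy between the separate, relaxed molecules of the two sides at ωB97M-V/def2-TZVP//B3LYP-D3(BJ)/def2-SVP in the gas phase for the fluoro member, -46.8 kcal/mol, is lower than that for the bromo member, -38.4 kcal/mol.

The geometry optimisation has its own pair of barriers, and there the barrier in electronic energy above the separated molecules at B3LYP-D3(BJ)/def2-SVP in the gas phase for the bromo member, 15.1 kcal/mol, is higher than that for the fluoro member, 8.7 kcal/mol.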